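Here is the step: `COc1c[c:5](/C=C\c2ccc(cc2)C(N2CCN(CC2)Cc2ccc(cc2)C(F)(F)F)=O)[cH:1][c:7](OC)c1C=C.[CH3:4]>>[C:5]1(/C=C\c2ccc(C(N3CCN(Cc4ccc(C(F)(F)F)cc4)CC3)=O)cc2)=CC(OC)=C(C=C)[C:7]([C@H:1]1[CH3:4])OC`. The forecaster thought that the ring would pay a real price for taking on a carbon radical. What happens here is an attack of a small carbon radical on a carbon of a six-membered aromatic ring.

I read the drawing next. C1 carries a hydrogen and stands between C5 and C7. C5 bears the cis alkene arm that runs on to the second aryl ring. C7 bears a methoxy group. C4 is the methyl carbon. In the product C1-C4 is a new bond, and C7-C1 and C1-C5 drop to single bonds.

Back to the forecast. The forecaster reasoned that the new sigma bond should repay much of the ring's price. It reasoned that the transition state should be early. The forecaster expected substitution to lower the barrier of an unsubstituted ring. It reasoned that attack at C1 would place spin on C5, on C7 and on the methoxy-bearing carbon across the ring. The forecaster argued that spin on C5 could spread into the alkene and on into the second aryl ring. It judged that to be the main stabilising effect. It expected the oxygen lone pairs to add some help. It judged that the electron-rich ring should slow a mildly nucleophilic methyl radical only slightly. The forecaster assumed that a small radical should find C1 open, since C1 bears only a hydrogen. It reasoned that the cis alkene should twist out of the ring plane and weaken the conjugation. It expected an early transition state to feel only part of the delocalisation. It concluded that the barrier should sit below that of the unsubstituted ring. It also expected the forming bond to be long, as in an early radical addition to a ring.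

I leave the structures and turn to the calculation. The source of the structures and energies is a neural network potential named OrbMol v2. The zero is the separate molecules, in gas-phase electronic energy.

How high is the step? The reactants face an 8.6 kcal/mol barrier. The blind guess of 6.5 kcal/mol for the barrier came out 2.1 kcal/mol too low. For the whole step I write down a reaction energy that comes to -18.6 kcal/mol between the separated, relaxed molecules of the two sides. A single initial conformer lies behind the barrier.

Now the geometry. I take the ring bonds at C1 and list them place by place. I begin with C7-C1 measuring 1.39 Å at the reactant end of the path and C1-C5 measuring 1.39 Å at the path's reactant end. Next I note C7-C1 measuring 1.42 Å at the transition state and C1-C5 measuring 1.41 Å at the transition state. I close that pair with C7-C1 at 1.50 Å at the product end of the path and C1-C5 measuring 1.50 Å in the path's last minimum.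

The forming bond remains. I write down C1-C4 measuring 1.55 Å at the end of the path. Then I set beside it C1-C4 measuring 2.20 Å at the saddle point. The forecast of 2.31 Å for C1-C4 was 0.11 Å too long. The potential mimics ωB97M-V/def2-TZVPD. A correction fitted to DFT on related steps raised the energy of the separated reactants by four tenths of a kcal/mol.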